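Student: What does this water addition with a migrating aminomethyl group look like at its saddle point, and how high does it sit?

On seeing the structures, the forecaster thought that one event bundles three things that would normally be separate. These can be read off the drawing. Partner A is `C=[C:1]([CH2:9]N)[C:3](C)=[O:4]`, which bears C1, C3, O4 and C9, and partner B is `[OH2:2]`, which bears O2 and H2. The whole change is `C=[C:1]([C:3](C)=[O:4])[CH2:9]N.[OH2:2]>>C=[C:1]([OH:2])[C:3](C)([OH:4])[CH2:9]N`. Three bonds form, namely C1-O2, C3-C9 and O4-H2. Two bonds break, namely C9-C1 and O2-H2. The aminomethyl carbon C9 moves from C1 to the former carbonyl carbon C3, the water oxygen takes its place on C1, and the water hydrogen H2 goes to O4.

The forecaster reasoned that the proton would have to travel through a bent arrangement between the two oxygens while C9 bridges C1 and C3. It reasoned that nothing in the electronic make-up would help: the nitrogen was mistakenly thought to be out of conjugation with the migrating bond (it sits on C9, so its lone pair can overlap with that bond), and the methyl group on C3 was expected to give only mild support. The forecaster judged water to be a weak nucleophile toward this alkene carbon. It expected the product to be no low-energy arrangement, so the saddle point should be pulled toward the product side. From that the forecaster concluded that the barrier would be very high. It pictured the proton as already passed over for the greater part, with O2-H2 expected to be stretched and O4-H2 expected to be close to its final length.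

Now to the optimised structure, starting with the proton, where the student's question is easiest to answer. At the outset the water has O2-H2 at 0.97 Å at the reactant end of the path, and at the saddle point the calculation finds O2-H2 at 1.03 Å at the transition state. The forecast of 1.30 Å for O2-H2 came out 0.27 Å too long. The other side of the transfer is the contact to the carbonyl oxygen, which stands as O4-H2 at 1.56 Å. On that distance, the forecast of 1.15 Å for O4-H2 came out 0.41 Å too short.

The heavy atoms come next. The migrating carbon shows C9-C1 at 2.33 Å and C3-C9 at 1.82 Å, while the water oxygen approaches with C1-O2 at 2.19 Å. The reacting atoms form a ring of six atoms at this point, and the structure has a single imaginary frequency of 489i cm-1.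

To say how far each bond has come we need a measure: by bond order is meant the Wiberg bond order in the IAO basis, by charge the IAO charge, at B3LYP-D3(BJ)/def2-SVP. For the bond that C9 leaves, C9-C1 has made 82% of its change in bond order at the transition state. For the bond that C9 makes, C3-C9 has made 57% of its change in bond order. Over the whole set, on average the several forming and breaking bonds stand at 41% of their change in bond order. As for the place of the saddle point on the path, the blind forecast that the transition state would be late does not hold: the saddle point is central.

That leaves the height. A word on convention: what follows is electronic energy at ωB97M-V/def2-TZVP on geometries from B3LYP-D3(BJ)/def2-SVP in the gas phase wherever nothing else is named, with each barrier counted from the separated molecules. The cost can be split between the two molecules, and the 89.9 kcal/mol of electronic energy to distort partner A, the 2.1 kcal/mol of electronic energy to distort partner B and the electronic interaction energy of -24.4 kcal/mol between them add up to the barrier of 67.6 kcal/mol in electronic energy above the separated molecules at B3LYP-D3(BJ)/def2-SVP in the gas phase. With the larger basis the climb comes out as a barrier of 74.9 kcal/mol in electronic energy above the separated molecules at ωB97M-V/def2-TZVP//B3LYP-D3(BJ)/def2-SVP in the gas phase. The blind forecast of 75.0 kcal/mol for the barrier in electronic energy above the separated molecules at ωB97M-V/def2-TZVP//B3LYP-D3(BJ)/def2-SVP in the gas phase came out 0.1 kcal/mol too high, which counts as a hit.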